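What is the barrier of the step `O=[C:7]=[C:2](O)[CH2:5][CH:1]=O>>O=[C:7]([CH:1]=O)[C:2](O)=[CH2:5]` in two kinds of calculation, where does this step stand in its class, and what allowance does a next step of that class need?

The reactant is a ketene with a hydroxyl group on its inner carbon: C7 carries one oxygen by a double bond and is doubly bonded to C2, and C2 bears the hydroxyl group and the methylene carbon C5. C5 bears two hydrogens and the aldehyde carbon C1, which carries its own hydrogen and its own doubly bonded oxygen. What is called its class here: steps of two public data sets, computed anew, whose bonds form, break and change in order between the same elements and in the same pattern as this one's.

The step is an isomerisation: reactant and product hold the same atoms. The formyl group, C1 with its hydrogen and its oxygen, changes its point of attachment from C5 to C7, across C2. C7-C1 forms, and C1-C5 breaks. The other two changes lie in the chain between these atoms: C2-C5 rises to a double bond, and C7-C2 drops to a single bond. The oxygen on C7, the hydroxyl group on C2 and the oxygen on C1 keep their bonds as drawn, and no hydrogen changes its atom in this step. At the saddle point the reacting atoms C7, C2, C5 and C1 form a ring of four atoms. The product is an enol that bears two adjacent carbonyl groups: C7 is now a ketone carbon bonded to the aldehyde carbon C1, and C5 is a methylene end doubly bonded to C2, which still carries the hydroxyl group.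

Both barriers are electronic energies in the gas phase, counted from the minimum at the reactant end of the path, on geometries from B3LYP-D3(BJ)/def2-SVP. 51.4 kcal/mol at B3LYP/def2-SVP, 50.9 kcal/mol at B3LYP-D3(BJ)/def2-SVP: this step's barrier moves by -0.5 kcal/mol between the two. The 808 steps of its class computed alike show -0.4 kcal/mol in the median for that change, eight of ten between -1.4 kcal/mol and +0.4 kcal/mol: this step lies inside that span. A small median move, -0.4 kcal/mol: what counts on a next step of this class computed alike is the allowance, 1.0 kcal/mol around the barrier at B3LYP/def2-SVP with the median added: it held in eight of ten or more of these steps. This step's own sum, 51.0 kcal/mol, misses its barrier at B3LYP-D3(BJ)/def2-SVP by 0.1 kcal/mol: within the allowance; without the median added the miss is 0.5 kcal/mol; this step is itself among the 808 steps counted.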